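I start with the drawing: `CC/[CH:8]=[CH:1]/[CH:6]=[CH2:3].C=CC(=O)[CH:5]=[CH2:2]>>C=CC(=O)[C@H:5]1[C@H:8](CC)[CH:1]=[CH:6][CH2:3][CH2:2]1`. On the diene an ethyl group sits on C8, and C3 is a bare methylene end. On the ketone the carbonyl group sits on C5, and C2 is a bare methylene end. Beyond the carbonyl stands a second vinyl group, and it stays as drawn in the product.

Now I read off the bonds. C3-C2 forms. C8-C5 forms. C6-C1 rises to a double bond. C3-C6 drops to a single bond. C1-C8 drops to a single bond. C2-C5 drops to a single bond. In the product C8 bears the ethyl group and C5 bears the carbonyl group, on neighbouring ring atoms.

The step drawn here, read from left to right, is a Diels-Alder reaction.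

I fix the structures next. The saddle point and the minima on both sides were optimised at B3LYP-D3(BJ)/def2-SVP in the gas phase. At the saddle point the reacting atoms form a ring of six atoms, and the saddle point is exo, with the ketone's carbonyl group s-cis to the reacting C2-C5 double bond. Every other level is a single point on those structures. So I have two open questions. How high is the barrier at each level? What does each level give for the reaction energy?

For the numbers, unless the sentence names something else, read every energy as electronic energy at B3LYP-D3(BJ)/def2-SVP in the gas phase and every barrier as measured from the separated molecules. The geometry's own level comes in with a barrier of 7.4 kcal/mol at B3LYP-D3(BJ)/def2-SVP in the gas phase, in electronic energy, above the separated molecules. For the whole step the calculation has a -43.5 kcal/mol reaction energy at B3LYP-D3(BJ)/def2-SVP in the gas phase, in electronic energy, between the separate, relaxed molecules of the two sides.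

I take the first single point now, and it yields a barrier of 16.5 kcal/mol at B3LYP/6-31G(d)//B3LYP-D3(BJ)/def2-SVP in the gas phase, in electronic energy, above the separated molecules. The step carries a -33.8 kcal/mol reaction energy at B3LYP/6-31G(d)//B3LYP-D3(BJ)/def2-SVP in the gas phase, in electronic energy, between the separate, relaxed molecules of the two sides. Going from B3LYP-D3(BJ)/def2-SVP to B3LYP/6-31G(d)//B3LYP-D3(BJ)/def2-SVP, in electronic energy in the gas phase, raises the barrier, counted from the separated molecules, by 9.1 kcal/mol.

Then I turn to the next one, where the saddle point stands at a barrier of 10.4 kcal/mol at M06-2X/6-31G(d)//B3LYP-D3(BJ)/def2-SVP in the gas phase, in electronic energy, above the separated molecules. The step carries a -49.8 kcal/mol reaction energy at M06-2X/6-31G(d)//B3LYP-D3(BJ)/def2-SVP in the gas phase, in electronic energy, between the separate, relaxed molecules of the two sides. Going from B3LYP-D3(BJ)/def2-SVP to M06-2X/6-31G(d)//B3LYP-D3(BJ)/def2-SVP, in electronic energy in the gas phase, raises the barrier, counted from the separated molecules, by 3.0 kcal/mol.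

On to the next, whose computed value is a barrier of 11.6 kcal/mol at ωB97X-D/def2-SVP//B3LYP-D3(BJ)/def2-SVP in the gas phase, in electronic energy, above the separated molecules. For the step I write down a -51.5 kcal/mol reaction energy at ωB97X-D/def2-SVP//B3LYP-D3(BJ)/def2-SVP in the gas phase, in electronic energy, between the separate, relaxed molecules of the two sides. Going from B3LYP-D3(BJ)/def2-SVP to ωB97X-D/def2-SVP//B3LYP-D3(BJ)/def2-SVP, in electronic energy in the gas phase, raises the barrier, counted from the separated molecules, by 4.2 kcal/mol.

The last one has the saddle point at a barrier of 12.9 kcal/mol at ωB97X-D/6-311+G(d,p)//B3LYP-D3(BJ)/def2-SVP in the gas phase, in electronic energy, above the separated molecules. For the step I write down a -46.5 kcal/mol reaction energy at ωB97X-D/6-311+G(d,p)//B3LYP-D3(BJ)/def2-SVP in the gas phase, in electronic energy, between the separate, relaxed molecules of the two sides. Going from B3LYP-D3(BJ)/def2-SVP to ωB97X-D/6-311+G(d,p)//B3LYP-D3(BJ)/def2-SVP, in electronic energy in the gas phase, raises the barrier, counted from the separated molecules, by 5.5 kcal/mol.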